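`CC[N+:7](=[CH2:3])[O-:2].FC[C:5]#[CH:1]`

The single change between the two reactions sits on N7: the ethyl group of `C=[N+]([O-])CC` is replaced by the (methoxycarbonyl)methyl group of `C=[N+]([O-])CC(=O)OC`. Each of these molecules meets the same partner, `C#CCF`. The reaction of the ethyl member is drawn as `CC[N+:7](=[CH2:3])[O-:2].FC[C:5]#[CH:1]>>CC[N:7]1[CH2:3][C:5](CF)=[CH:1][O:2]1`, and the (methoxycarbonyl)methyl member differs from this drawing at the group on N7 alone. In both reactants N7 carries the formal positive charge and O2 the formal negative charge. C1 is the end carbon of the triple bond, and C5, its inner carbon, bears the fluoromethyl group. Two bonds form, C3-C5 and O2-C1, and a ring of five atoms closes, made up of N7, C3, C5, C1 and O2. C3-N7 drops to a single bond, and C1-C5 drops from a triple to a double bond. N7 makes neither of the new bonds, yet it is joined directly to C3 and to O2, the two atoms of this molecule that do. The varied group is attached to that nitrogen and to neither of those two atoms.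

What does the exchange do to the barrier? At the transition state, how long is each forming bond, and does one of them run ahead of the other? For the energies, unless something else is named, an energy here is an electronic energy at ωB97M-V/def2-TZVP on geometries from B3LYP-D3(BJ)/def2-SVP in the gas phase and a barrier is counted from the separated molecules. On the barrier itself, from the ethyl member to the (methoxycarbonyl)methyl member the barrier in electronic energy above the separated molecules at ωB97M-V/def2-TZVP//B3LYP-D3(BJ)/def2-SVP in the gas phase goes down by 2.1 kcal/mol, from 11.1 kcal/mol to 9.0 kcal/mol.

Now the transition states. C3 is doubly bonded to N7, the atom that carries the varied group. The new carbon-carbon bond is the one to inspect at this point. In the optimised structures, C3-C5 at the transition state of the ethyl member, 2.20 Å, is shorter than that bond at the transition state of the (methoxycarbonyl)methyl member, 2.27 Å. O2 is bonded to N7 as well, and its new bond goes to C1. The ethyl member has lengths of 2.20 Å for C3-C5 and 2.06 Å for O2-C1 at the transition state of the ethyl member, and the (methoxycarbonyl)methyl member has lengths of 2.27 Å for C3-C5 and 2.09 Å for O2-C1 at the transition state of the (methoxycarbonyl)methyl member.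

How far has each bond come? Here, by bond order is meant the Wiberg bond order in the IAO basis, at B3LYP-D3(BJ)/def2-SVP. C3-C5 and O2-C1 are about equally far along at the transition state of the ethyl member, and at the transition state of the (methoxycarbonyl)methyl member, C3-C5 and O2-C1 are about equally far along. Side by side, the two members are about the same in the O2-C1 distance, the mean share of their change in bond order that the two forming bonds have made and the synchronicity, all at the transition state. On the position along the path, the transition state is early in both members.

The step ends in the rings `CCN1CC(CF)=CO1` and `COC(=O)CN1CC(CF)=CO1`, and for this end point the reaction energy in electronic energy between the separate, relaxed molecules of the two sides at ωB97M-V/def2-TZVP//B3LYP-D3(BJ)/def2-SVP in the gas phase for the (methoxycarbonyl)methyl member, -54.6 kcal/mol, is lower than that for the ethyl member, -53.0 kcal/mol. At the level of the geometries themselves, the barrier in electronic energy above the separated molecules at B3LYP-D3(BJ)/def2-SVP in the gas phase for the (methoxycarbonyl)methyl member, 2.7 kcal/mol, is lower than that for the ethyl member, 5.2 kcal/mol.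

Does the barrier go along with the C3-C5 distance at the transition state?

In this pair the lower barrier in electronic energy above the separated molecules at ωB97M-V/def2-TZVP//B3LYP-D3(BJ)/def2-SVP in the gas phase goes with the longer C3-C5 distance at the transition state.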